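Read the drawn structures of `[c:8]1c(OC[CH:5]=[CH2:2])c(C=O)cc(c1C[C@H]1[C@]2(C)[C@H](C(C)(C)[C@H](CC2)Br)CC=C1C)O>>[C@]12([C@@H](CC=C(C)[C@H]2Cc2[c:8]3c(c(C=O)cc2O)OC[CH:5][CH2:2]3)C(C)(C)[C@@H](Br)CC1)C` from C8 outward. C8 is an aryl carbon that carries an unpaired electron and no other substituent. One of its ring neighbours bears the allyloxy oxygen. The other bears the methylene group that links the arene to the bicyclic unit with the bromine. The allyl chain runs from that oxygen through a methylene group to C5 and on to the terminal carbon C2, with a double bond between C5 and C2. The hydroxyl and formyl groups sit further round the arene, and neither is a neighbour of C8.

In kind, the step is a six-membered ring closure by an aryl radical on an allyl group.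

Which bonds change? As drawn, C2-C8 forms and C2-C5 falls to a single bond. The unpaired electron then sits on C5 in the product.

How far apart are C2 and C8 in the transition state, and what has happened to the double bond there? For the double bond, the reactant shows C2-C5 measuring 1.32 Å at the start of the path. The computation finds C2-C8 at 2.33 Å in the transition state and a C2-C5 distance of 1.34 Å at the transition state. The two bonds of the new ring section appear as a C2-C8 distance of 1.51 Å at the path's end and a C2-C5 distance of 1.49 Å at the product end.

What is the barrier, and where does the step finish? For the energies, values are gas-phase free energy (1 atm, 298 K, Grimme's treatment of low modes), measured from the minimum on the reactant side. The source of both energies and geometries is OrbMol v2, which is a neural network potential. The step has a 5.0 kcal/mol barrier. Its balance is a -37.4 kcal/mol reaction energy, from one end of the path to the other. The barrier rests on a single initial conformer. The potential aims to copy ωB97M-V with def2-TZVPD.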